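What is the barrier of the step `[CH:4]#[N+:6][NH-:2].C[C:1](C)=[CH:3]OC(F)(F)F>>C[C:1]1(C)[CH:4]=[N:6][NH:2][C@@H:3]1OC(F)(F)F`, and on what does the quoted value depend? C1 carries two methyl groups and is double-bonded to C3, which bears a hydrogen and the trifluoromethoxy group. In the other molecule C4 bears a hydrogen and is triple-bonded to the positively charged N6, and the negatively charged N2 bears a hydrogen. C4-C1 and N2-C3 form, C1-C3 drops to a single bond, and C4-N6 goes from triple to double. The product holds a five-membered ring of C1, C4, N6, N2 and C3. As drawn, from left to right, this step is a 1,3-dipolar cycloaddition of a nitrile imine to an alkene.

The forecaster expected a release of energy, since two new sigma bonds should replace two pi bonds. It also expected the new quaternary carbon at C1 and the lost conjugation of the oxygen to reduce that release slightly. The forecaster reasoned that the oxygen on C3 should push the alkene's highest occupied orbital toward C1 and that the dipole's lowest empty orbital should sit on C4. It argued that this match should lower the barrier. The forecaster thought that the trifluoromethyl group should weaken the oxygen's donation. The two methyl groups on C1 should hinder the approach of C4. The forecaster expected the exceptional reactivity of the parent dipole to offset that.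

For the numbers, unless something else is named, an energy here is an electronic energy at ωB97M-V/def2-TZVP on geometries from B3LYP-D3(BJ)/def2-SVP in the gas phase and a barrier is counted from the separated molecules. The calculation gives a 12.0 kcal/mol barrier in electronic energy above the separated molecules at ωB97M-V/def2-TZVP//B3LYP-D3(BJ)/def2-SVP in the gas phase. The blind forecast of 13.0 kcal/mol for the barrier in electronic energy above the separated molecules at ωB97M-V/def2-TZVP//B3LYP-D3(BJ)/def2-SVP in the gas phase was 1.0 kcal/mol too high, which counts as a hit.

Zero-point energy comes in next, with a 13.3 kcal/mol barrier in electronic energy with zero-point energy above the separated molecules at ωB97M-V/def2-TZVP//B3LYP-D3(BJ)/def2-SVP in the gas phase. Enthalpy brings a 12.6 kcal/mol barrier in enthalpy above the separated molecules at ωB97M-V/def2-TZVP//B3LYP-D3(BJ)/def2-SVP in the gas phase. The free energy of activation is the difference in Gibbs free energy between the transition state and the starting point, the quantity that enters the rate constant. Here the saddle point stands at a 25.3 kcal/mol barrier in free energy (harmonic, 1 atm) above the separated molecules at ωB97M-V/def2-TZVP//B3LYP-D3(BJ)/def2-SVP in the gas phase. Treating the low modes after Grimme yields a 25.6 kcal/mol barrier in free energy (low modes after Grimme, 1 atm) above the separated molecules at ωB97M-V/def2-TZVP//B3LYP-D3(BJ)/def2-SVP in the gas phase. The change of standard state leads to a 23.4 kcal/mol barrier in free energy (harmonic, 1 M) above the separated molecules at ωB97M-V/def2-TZVP//B3LYP-D3(BJ)/def2-SVP in the gas phase. Applying the low-mode treatment in that standard state leads to a 23.7 kcal/mol barrier in free energy (low modes after Grimme, 1 M) above the separated molecules at ωB97M-V/def2-TZVP//B3LYP-D3(BJ)/def2-SVP in the gas phase.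

The count can also start from the complex that the two molecules form. From that zero the climb comes out as a 16.3 kcal/mol barrier in electronic energy above the complex of the two partners at ωB97M-V/def2-TZVP//B3LYP-D3(BJ)/def2-SVP in the gas phase. The same zero in free energy yields a 19.4 kcal/mol barrier in free energy (harmonic, 1 atm) above the complex of the two partners at ωB97M-V/def2-TZVP//B3LYP-D3(BJ)/def2-SVP in the gas phase. Counted from the complex of the two partners the barrier in electronic energy at B3LYP-D3(BJ)/def2-SVP in the gas phase is 6.3 kcal/mol higher than counted from the separated molecules. The depth of the complex is no sharp number here: in a double-zeta basis close partners borrow each other's basis functions, and that lowers both the complex and the transition state by a few kcal/mol against the separated molecules.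

What remains is where the step leads. The path has a -66.7 kcal/mol reaction energy in electronic energy between the minima at the two ends of the path at ωB97M-V/def2-TZVP//B3LYP-D3(BJ)/def2-SVP in the gas phase. The step shows a -58.6 kcal/mol reaction energy in electronic energy between the minima at the two ends of the path at B3LYP-D3(BJ)/def2-SVP in the gas phase. The calculation finds a -70.9 kcal/mol reaction energy in electronic energy between the separate, relaxed molecules of the two sides at ωB97M-V/def2-TZVP//B3LYP-D3(BJ)/def2-SVP in the gas phase. The blind forecast of -44.0 kcal/mol for the reaction energy in electronic energy between the separate, relaxed molecules of the two sides at ωB97M-V/def2-TZVP//B3LYP-D3(BJ)/def2-SVP in the gas phase was 26.9 kcal/mol too high.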